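`C[C:9]([CH:1]=[CH2:3])=[CH2:4].O=C1OC[CH:7]=[CH:8]1`

What does replacing the methyl group on C9 of the diene by a methylsulfonyl group do to the barrier and to the transition state of its cycloaddition with `O=C1C=CCO1`?

The two reactions are `C[C:9]([CH:1]=[CH2:3])=[CH2:4].O=C1OC[CH:7]=[CH:8]1>>C[C:9]1=[CH:1][CH2:3][C@H:7]2COC(=O)[C@H:8]2[CH2:4]1` for the methyl member and `CS(=O)(=O)[C:9]([CH:1]=[CH2:3])=[CH2:4].O=C1OC[CH:7]=[CH:8]1>>CS(=O)(=O)[C:9]1=[CH:1][CH2:3][C@@H:7]2COC(=O)[C@@H:8]2[CH2:4]1` for the methylsulfonyl member. Both dienes have the same four-carbon chain, C3, C1, C9 and C4, and both meet the same ring partner across C7 and C8. Two bonds form, C3-C7 and C4-C8, and a new six-membered ring closes. C3-C1 drops to a single bond, C9-C4 drops to a single bond, C7-C8 drops to a single bond, and C1-C9 rises to a double bond.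

The varied group stands on a reacting atom. C9 forms no new bond of its own, yet both of its bonds inside the diene change order, and it is bonded directly to C4, one of the two diene carbons that gain a new partner. C3 sits at the other end of the diene, two bonds from C9.

Three things are open. How does the barrier respond to this change? What happens at the new bond beside the group, C4-C8, and at the one away from it, C3-C7? Does the charge on C4 differ between the two members?

The barrier comes first. Energies are given in electronic energy at ωB97M-V/def2-TZVP//B3LYP-D3(BJ)/def2-SVP in the gas phase, unless something else is named, and a barrier is counted from the separated molecules. In the calculation, going from the methyl member to the methylsulfonyl member lowers the barrier in electronic energy above the separated molecules at ωB97M-V/def2-TZVP//B3LYP-D3(BJ)/def2-SVP in the gas phase by 3.1 kcal/mol, from 19.8 kcal/mol to 16.7 kcal/mol.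

Now the transition states, where the reacting atoms form a ring of six atoms and the shape is endo in both members. The charges are IAO charges and the bond orders are of Wiberg's kind, in the IAO basis, at B3LYP-D3(BJ)/def2-SVP. Each optimised structure sets the two distances beside one another. C3-C7 at the transition state of the methyl member, 2.17 Å, is shorter than C4-C8, 2.33 Å. With the methylsulfonyl group on C9, C3-C7 at the transition state of the methylsulfonyl member, 2.17 Å, is shorter than C4-C8, 2.36 Å. Side by side, the two members are about the same in the C3-C7 distance, the C4-C8 distance, the charge on C3, the charge on C7 and the charge on C8, all at the transition state. As for the position along the reaction path, the transition state is early in both members.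

The remaining question concerns C4, the reacting carbon bonded directly to C9. The charge on C4 at the transition state of the methyl member, -0.25 e, is more negative than that at the transition state of the methylsulfonyl member, -0.22 e.

Where does each reaction end relative to its separated molecules? The reaction energy in electronic energy between the separate, relaxed molecules of the two sides at ωB97M-V/def2-TZVP//B3LYP-D3(BJ)/def2-SVP in the gas phase for the methylsulfonyl member, -48.1 kcal/mol, is lower than that for the methyl member, -44.3 kcal/mol.

Last comes one other pair of barriers: the barrier in electronic energy above the separated molecules at B3LYP-D3(BJ)/def2-SVP in the gas phase for the methylsulfonyl member, 9.1 kcal/mol, is lower than that for the methyl member, 12.6 kcal/mol.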